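`C[O:8][CH:2](C)C.N[CH:4]=[O:6]`

A methyl group and an isopropyl group sit on the ether oxygen O8, and an amino group sits on the carbonyl carbon C4, in the step `C[O:8][CH:2](C)C.N[CH:4]=[O:6]>>C[O:8][CH:4](N)[O:6][CH:2](C)C`. Two carbon-oxygen bonds form, a carbon-oxygen bond breaks and a carbon-oxygen double bond becomes a single bond: this step and the other members of its class, steps that start from two molecules, taken from a public data set and computed anew, share this pattern of bonds. The sorting looks at the changing bonds and at which of them share an atom, at nothing beyond in the molecules; the members hold up to 10 non-hydrogen atoms. One reactant, `C[O:8][CH:2](C)C`, is methyl isopropyl ether: O8 joins the methyl carbon to C2, which bears two methyl groups and one hydrogen. The other, `N[CH:4]=[O:6]`, is formamide: C4 bears the amino nitrogen and one hydrogen and is double-bonded to O6. None of the structures in the step carries a formal charge. C2-O8 breaks, and the ether oxygen O8 gains a new partner as O8-C4 forms. C2-O6 forms, which gives C2 the carbonyl oxygen in place of O8. C4-O6 drops to a single bond. At the saddle point, C2, O8, C4 and O6 form a ring of four atoms. The product, `C[O:8][CH:4](N)[O:6][CH:2](C)C`, has at C4 a carbon that bears the methoxy oxygen O8, the isopropoxy oxygen O6, the amino nitrogen and one hydrogen. Counted from the separated molecules: electronic energies, gas phase, geometries from B3LYP-D3(BJ)/def2-SVP throughout. Between B3LYP-D3(BJ)/def2-SVP and ωB97M-V/def2-TZVP this step's barrier moves by +3.1 kcal/mol: from 70.5 kcal/mol to 73.6 kcal/mol. Eight of ten of the 102 steps of its class computed alike show a move between +1.4 kcal/mol and +4.6 kcal/mol, with a median of +2.9 kcal/mol: this step lies inside that span. The barrier at ωB97M-V/def2-TZVP of a next step computed alike is estimated by its barrier at B3LYP-D3(BJ)/def2-SVP with the class's median added, give or take 1.7 kcal/mol: it held in eight of ten or more of these steps. This step's own barriers, 70.5 kcal/mol at B3LYP-D3(BJ)/def2-SVP and 73.6 kcal/mol at ωB97M-V/def2-TZVP, differ by 3.1 kcal/mol; adding the median gives 73.4 kcal/mol and leaves 0.2 kcal/mol: within the allowance. This step is itself among the 102 steps counted.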